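On seeing the reaction `C1(C)(CCN(C(=O)Nc2c[n:8]c3c(C4CCOCC4)ccc(c3n2)OC)CC1)O.[CH2:2]([Cl:5])C(=O)NC>>C1C(c2c3c(c(OC)cc2)nc(NC(=O)N2CCC(CC2)(O)C)c[n+:8]3[CH2:2]C(NC)=O)CCOC1.[Cl-:5]`, the forecaster thought of charge. Two neutral molecules stand on the left, a cation and a chloride anion on the right. The change drawn is a halide displacement at carbon by the ring nitrogen of a pyridine-type heteroarene. The forecaster reasoned that a neutral ring nitrogen attacking a neutral alkyl chloride must separate charge, and that this cost would fall entirely on the barrier.

What could ease that cost? The carbonyl next to C2 should activate that carbon toward displacement and lower the barrier. The amide hydrogen should help the departing chloride. The large substrate should help carry the separated charge.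

And what could add to it? The forecaster judged N8 a weak nucleophile, and it thought the second ring nitrogen would withdraw electron density from N8. The tetrahydropyranyl group beside N8 should hinder approach and raise the barrier. The reactive alignment should also cost some of the contacts that hold the two partners together. The forecaster weighed these effects against one another and expected a slow step.

What about the shape of the saddle point? The forecaster expected C2-Cl5 to be stretched beyond its normal length. N8-C2 should stay longer there than in the product. The forecaster argued that the hindered approach and the activating carbonyl would keep the saddle point from being very late.

Those are the expectations; what has to be known now is how each quantity comes out. Behind both energies and geometries stands a neural network potential named OrbMol v2. Barriers count from the partners' complex, in gas-phase electronic energy, unless said otherwise.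

How high does the barrier lie? The calculation arrives at a barrier of 42.5 kcal/mol. The blind forecast of 27.0 kcal/mol for the barrier lies 15.5 kcal/mol under the calculated value. One starting conformer underlies the barrier.

What does the saddle point look like? The charges and the Wiberg bond orders were computed with GFN2-xTB. The alignment comes from the three reacting atoms, which form an angle N8-C2-Cl5 of 172° in the transition structure.

What of N8-C2, the new bond? The optimised structure shows N8-C2 at 1.91 Å at the transition state. The forecast of 2.00 Å for N8-C2 is 0.09 Å longer than the calculated value. That same picture carries a bond order of 0.46 for N8-C2. On the other side of the barrier, the product has an N8-C2 separation of 1.48 Å in the path's last minimum.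

And C2-Cl5, the bond that breaks? The reactant has C2-Cl5 measuring 1.79 Å at the reactant end. The saddle point shows a bond order of 0.39 for C2-Cl5 in the transition structure. Its distance there is the last number needed, with C2-Cl5 of length 2.41 Å in the transition state. The forecast of 2.35 Å for C2-Cl5 is 0.06 Å shorter than the calculated value. The potential imitates ωB97M-V/def2-TZVPD.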